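`C[CH:1]([CH3:7])[S@@:8](C)=[N:4]C(=O)c1cc(F)cc(F)c1`

Start with the bonds to be made and broken, H7-N4, H7-C7 and C1-S8, and read them off the reaction as drawn: `C[CH:1]([CH3:7])[S@@:8](C)=[N:4]C(=O)c1cc(F)cc(F)c1>>C[CH:1]=[CH2:7].C[S:8][NH:4]C(=O)c1cc(F)cc(F)c1`. The step drawn here, read from left to right, is a syn elimination of a sulfilimine over five centres, the nitrogen taking the beta hydrogen, giving an alkene and a sulfenamide.

What do you have on the left? You have one molecule, the sulfilimine. Its sulfur, S8, carries a methyl group, an isopropyl group bound through C1, and a double bond to N4. The drawing also marks S8 as a stereocentre. N4 bears no hydrogen here. Its other bond goes to a carbonyl carbon, and that carbonyl stands on a benzene ring with two fluorines, both meta to it. C1 holds one hydrogen, a methyl group and C7. C7 is a methyl group too, and H7 is one of its three hydrogens.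

And what do you have on the right? You have two molecules. One is propene, the alkene, and in it C7-C1 rises to a double bond. C7 is the methylene end of that alkene. The other molecule is the sulfenamide, in which a methyl-bearing sulfur is singly bonded to the nitrogen of an amide.

Which bond is new on this side? H7-N4 forms, and N4 becomes an amide nitrogen with one hydrogen. Which bonds are gone? H7-C7 breaks, and C1-S8 breaks as well. S8 has two neighbours on the right and carries no stereo mark. The sulfur-nitrogen bond, drawn double on the left, is drawn single on the right.

A single level serves throughout, B3LYP-D3(BJ)/def2-SVP in the gas phase, for geometries and harmonic frequencies too; in this class one molecule becomes two; a reaction energy here is the product side's energy less the reactant side's, taken between the separate, relaxed molecules of the two sides; 298.15 K, every species an ideal gas at 1 atm; the entropy term means minus the temperature times the entropy of the product side less that of the reactant side, so lost entropy shows as a plus. For this step the calculation gives a reaction energy of 2.1 kcal/mol in electronic energy and of -12.7 kcal/mol in free energy: its correction is -14.8 kcal/mol. Where one molecule moved and turned freely there are two, and some vibration has become free motion: the entropy term alone comes to -13.0 kcal/mol; beside the entropy term stands -1.8 kcal/mol of zero-point energy and thermal enthalpy. Over 8,900 computed steps of every class in which one molecule becomes two (up to 27 non-hydrogen atoms), the median of the corrections is -15.2 kcal/mol and four in five fall between -17.1 kcal/mol and -13.4 kcal/mol; where no class is known, the rule by the count of molecules serves: take 15.2 kcal/mol off the electronic reaction energy and keep a margin of 1.9 kcal/mol. That margin comes from the steps counted, most of which lose a small molecule, and does not hold for every class: many steps that split a molecule take off about 18 kcal/mol. The 95 steps counted for this class have their median correction at -13.7 kcal/mol, and four in five of the corrections lie between -15.0 kcal/mol and -13.3 kcal/mol; this step's own correction lies inside that range. On a further step of the class the estimate of the reaction energy in free energy is its electronic reaction energy less 13.7 kcal/mol, with a margin of 1.3 kcal/mol, the greatest distance from the median inside that range; at least four in five of the counted steps lie within it; what the margin covers is the correction's spread, not the error of a reaction energy. This step by the count of molecules: -13.1 kcal/mol, against -12.7 kcal/mol from the calculation, a gap of 0.4 kcal/mol, inside the count's margin of 1.9 kcal/mol. By the class's median, 2.1 kcal/mol less 13.7 kcal/mol, the estimate for this step is -11.6 kcal/mol: a gap of 1.1 kcal/mol to the computed -12.7 kcal/mol, inside the class's margin of 1.3 kcal/mol; of the two the rule by the count of molecules lands nearer.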